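`F[C:8](=[CH2:5])[CH:4]=[O:6].CCO[CH:3]=[CH2:2]`

Start with the ring of six reacting atoms, C2, C3, C5, C8, C4 and O6, and with the reaction as drawn: `F[C:8](=[CH2:5])[CH:4]=[O:6].CCO[CH:3]=[CH2:2]>>CCO[C@@H:3]1[CH2:5][C:8](F)=[CH:4][O:6][CH2:2]1`. The step drawn here, read from left to right, is a hetero-Diels-Alder reaction of a heterodiene with an alkene.

Left side, two molecules. The heterodiene is `F[C:8](=[CH2:5])[CH:4]=[O:6]`, alpha-fluoroacrolein: its chain runs C5, C8, C4, O6, with the methylene carbon C5 at one end, the aldehyde oxygen O6 at the other, and C8 and C4 as the inner pair. The alkene is `CCO[CH:3]=[CH2:2]`, ethyl vinyl ether, whose two reacting carbons are C3 and the methylene carbon C2. Right side, one molecule: `CCO[C@@H:3]1[CH2:5][C:8](F)=[CH:4][O:6][CH2:2]1`, a dihydropyran with O6 as its ring oxygen.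

New on the product side: C5-C3 forms, and O6-C2 forms. Note the pairing: the methylene end C5 of the heterodiene bonds to C3, the alkene carbon with the ethoxy group, while O6 bonds to the unsubstituted C2. C5-C8 drops to a single bond, C4-O6 drops to a single bond, and C3-C2 drops to a single bond. C8-C4 rises to a double bond, the one double bond of the product ring. At the reacting atoms, fluorine sits on C8 and the ethoxy group on C3, and C3 is drawn as a stereocentre with a defined configuration in the product.

Each reaction energy is the difference between the separate, relaxed molecules of the two sides: what the product side has, less what the reactant side has; throughout this class two molecules become one; energies, geometries and harmonic frequencies alike come from B3LYP-D3(BJ)/def2-SVP, gas phase; free energies are for ideal gases at 298.15 K, each species at 1 atm. In electronic energy the reaction energy is -25.3 kcal/mol, in free energy -7.1 kcal/mol: this step's correction comes to +18.2 kcal/mol. Two molecules end as one, so free motion has turned into vibration: the entropy term alone comes to +14.3 kcal/mol; the rest of the correction, +3.9 kcal/mol, is zero-point energy and thermal enthalpy. Over all 22,021 computed steps in which two molecules become one, whatever their class, none larger than 28 non-hydrogen atoms, the median of the corrections is +18.1 kcal/mol and four in five fall between +16.1 kcal/mol and +19.7 kcal/mol; where no class is known, add 18.1 kcal/mol to the electronic reaction energy and keep a margin of 2.0 kcal/mol. That margin comes from the classes counted, most of them cycloadditions, and does not hold for every class: many steps that join two molecules add only about 15 kcal/mol. In this one class 174 steps are counted: median correction +19.1 kcal/mol, four fifths of them between +18.3 kcal/mol and +19.8 kcal/mol; this step's own correction lies under that range. To estimate the reaction energy in free energy of a further step of this class, add 19.1 kcal/mol to its electronic reaction energy and allow 0.8 kcal/mol, that range's farthest reach from its median; neither margin says how accurate a reaction energy is at this level: each measures the spread of the correction. On this step the coarser rule gives -7.2 kcal/mol against -7.1 kcal/mol computed: 0.1 kcal/mol apart, inside the coarser rule's margin of 2.0 kcal/mol. The class's rule, worked likewise: -25.3 kcal/mol plus 19.1 kcal/mol gives -6.2 kcal/mol, 0.9 kcal/mol from the computed -7.1 kcal/mol, outside the class's margin of 0.8 kcal/mol; on this step the rule by the count of molecules is the closer of the two.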